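Notes to self, nitrile oxide onto bromoquinone. Groups on the reacting atoms first, read off the drawn reaction: `Br[C:4]#[N+:5][O-:9].O=C1C=CC(=O)[CH:3]=[C:2]1Br>>O=C1C=CC(=O)[C@H:3]2[O:9][N:5]=[C:4](Br)[C@@:2]12Br`. C4 bears a bromine and is triple-bonded to N5, and N5 carries O9, with a formal plus on N5 and a formal minus on O9. The two ends of that chain of three atoms are C4 and O9. The other partner is a six-membered ring with two carbonyl groups opposite each other and two ring double bonds. One of those double bonds is C2-C3: C2 bears a bromine, C3 bears a hydrogen, and each of them is bonded directly to a carbonyl carbon. The second ring double bond has no label and bears just hydrogens; it stands unchanged in the product, and both carbonyl groups stand unchanged as well.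

Now what has to happen. The ends of the chain go onto the two ends of C2-C3, with C4 on C2 and O9 on C3. C4-C2 forms and O9-C3 forms, in the same step. C4-N5 drops to a double bond. C2-C3 drops to a single bond. The product has a new five-membered ring, running C2, C4, N5, O9, C3, fused to the six-membered ring at C2-C3. Both bromines stay put, so they end up on neighbouring atoms, C4 and C2. C2 now has four neighbours and none of them is hydrogen. C2 and C3 are stereocentres in the product as drawn. At the saddle point the reacting atoms form a ring of five atoms.

No structure was relaxed in a solvent: each number there rests on single points at the gas-phase geometries and is set against the gas phase; energies are electronic, at B3LYP-D3(BJ)/def2-SVP, the barrier counted from the complex of the two partners; 0.5 kcal/mol or less counts as about the same. The calculation puts this step at a barrier of 13.6 kcal/mol in the gas phase. C3 is the ring atom that ends up joined to oxygen, and C2 the ring atom joined to carbon. For acetonitrile, the conductor-like model raises the barrier by 0.4 kcal/mol; SMD raises it by 0.1 kcal/mol: both count as about the same as in the gas phase. For toluene, the conductor-like model raises the barrier by 0.2 kcal/mol; SMD raises it by 0.3 kcal/mol: both count as about the same as in the gas phase. The hydrogen on C3 stays on C3 in the product. In the conductor-like model the barrier comes out about the same in acetonitrile and in toluene: 0.2 kcal/mol apart. The charges are IAO charges. The labelled atoms are C2 and C3 of the quinone ring and C4, N5 and O9 of the nitrile oxide: C4-C2 and O9-C3 form, C4-N5 drops to a double bond and C2-C3 drops to a single bond. At the transition state the labelled atoms bear 0.28 e less charge, signs aside, than at the reactant end of the path. In every 100 steps computed alike whose labelled atoms bear over 0.10 e less charge, signs aside, at the transition state, acetonitrile in the conductor-like model lowers the barrier in 30, raises it in 35 and leaves it about the same in 35: this step belongs to the 35 with about the same barrier; in SMD acetonitrile leaves this step's barrier about the same.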